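`C[C:9]1=[CH:7]CCCC1=O.C[C:6](=[O:4])[O:2][OH:10]>>C[C@:9]12C(=O)CCC[C@H:7]1[O:10]2.C[C:6]([OH:4])=[O:2]`

`COC(=O)[C:9]1=[CH:7]CCCC1=O.C[C:6](=[O:4])[O:2][OH:10]>>COC(=O)[C@@:9]12C(=O)CCC[C@@H:7]1[O:10]2.C[C:6]([OH:4])=[O:2]`

Taken from left to right as drawn, each of the two reactions is an epoxidation of an alkene by a peracid (the Prilezhaev reaction).

Both reactions have the same peracid on the left-hand side, `C[C:6](=[O:4])[O:2][OH:10]`, and the same carboxylic acid on the right-hand side, `C[C:6]([OH:4])=[O:2]`. The other partner on each left-hand side is a cyclohexenone, a six-membered carbon ring that holds a ketone. Its ring double bond is C9-C7, and C9 is bonded to the ketone carbon. The methyl member starts from `C[C:9]1=[CH:7]CCCC1=O` and ends in the epoxide `C[C@:9]12C(=O)CCC[C@H:7]1[O:10]2`; the methoxycarbonyl member starts from `COC(=O)[C:9]1=[CH:7]CCCC1=O` and ends in the epoxide `COC(=O)[C@@:9]12C(=O)CCC[C@@H:7]1[O:10]2`.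

In both reactions, C9-O10 and C7-O10 are new bonds on the right-hand side, and they close the epoxide ring on C9, C7 and O10. C9-C7 drops to a single bond. On the acid side, H10-O4 forms, while O10-H10 and O10-O2 are lost. O2-C6 rises to a double bond, and C6-O4 drops to a single bond.

The one group that is changed is the group on C9: a methyl group in the methyl member, a methoxycarbonyl group in the methoxycarbonyl member. On the left-hand side it sits directly on C9, an atom whose bonds change, at one end of the ring double bond, and next to C7. On the right-hand side it sits on the same atom, now a carbon of the epoxide ring, and next to both O10 and C7. It lies further off from O2, O4, C6 and H10, the atoms of the acid whose bonds change.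

Gas phase and electronic energy are common to the four reaction energies; reaction energies are ranked with their signs, the more negative being the lower, and not ranked at 1.0 kcal/mol or less apart; the four numbers rest on the structures optimised at B3LYP-D3(BJ)/def2-SVP; a reaction energy is, for both members, the difference between the separate, relaxed molecules of the two sides, left-hand side subtracted from right-hand side.

At B3LYP/def2-SVP the methyl member shows a reaction energy of -45.8 kcal/mol, the methoxycarbonyl member one of -43.1 kcal/mol: the methyl member is lower in reaction energy by 2.7 kcal/mol.

At B3LYP-D3(BJ)/def2-SVP, -46.0 kcal/mol is computed as the reaction energy of the methyl member, -43.4 kcal/mol as that of the methoxycarbonyl member; the difference comes to 2.6 kcal/mol, and the lower value belongs to the methyl member.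

The difference, the methoxycarbonyl member's reaction energy less the methyl member's, is itself a reaction energy: that of a formal exchange, the methoxycarbonyl member's reaction run forwards and the methyl member's run backwards.

From B3LYP/def2-SVP to B3LYP-D3(BJ)/def2-SVP, -0.2 kcal/mol is the shift of the methyl member's reaction energy and -0.3 kcal/mol that of the methoxycarbonyl member's; the difference reads +2.7 kcal/mol at B3LYP/def2-SVP and +2.6 kcal/mol at B3LYP-D3(BJ)/def2-SVP and so changes by 0.1 kcal/mol.

In this class, where 756 pairs of 492 reactions are counted, a reaction energy shifts by 0.1 kcal/mol in the median, a difference by 0.1 kcal/mol (sizes only); eight in ten differences change by 0.2 kcal/mol at most; a lower member can be named at B3LYP/def2-SVP in 426 pairs: at B3LYP-D3(BJ)/def2-SVP the same member is lower in 410, the other in none, and the call is too close in 16; the pairs counted for the class include this pair.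

Given a further pair from this class, take the difference as it stands at B3LYP/def2-SVP and use that value at B3LYP-D3(BJ)/def2-SVP: eight pairs out of ten stay within 0.2 kcal/mol; of the 426 ranked pairs the ranking survives in 410; for a single reaction energy the median shift, 0.1 kcal/mol, is not above the 0.1 kcal/mol by which a difference changes; the counts compare one setting with the other and give no verdict on either level.

Carried over unchanged, this pair's difference would be off by 0.1 kcal/mol, within the 0.2 kcal/mol allowed; the methyl member stays the lower member, at B3LYP/def2-SVP and at B3LYP-D3(BJ)/def2-SVP.

How often such an estimate holds was counted on some computed cases of the class; for further cases it may hold less often.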